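Reading `CC(=O)OC[C:1](/[CH:8]=[CH:2]\[CH:4]=[CH:3]\C)=[C:7]=O>>CC(=O)OC[C:1]1=[CH:8][CH:2]=[CH:4][C@@H:3](C)[C:7]1=O` as drawn: C3, at one end of the diene, carries a methyl group and one hydrogen, and that methyl stands trans to C2 across the C4-C3 double bond. C7, the other reacting atom, is the central ketene carbon, doubly bonded to its oxygen and to C1. C1 carries a methylene group linked through oxygen to an acetate ester, and it is also joined to the diene at C8. Across the C8-C2 double bond, C1 and C4 stand cis. Each of C8, C2 and C4 bears one hydrogen. The reactant is an open-chain dienylketene. Now the changes: C7-C3 forms and closes the ring. C7-C1 drops to a single bond, C8-C2 drops to a single bond and C4-C3 drops to a single bond. C1-C8 rises to a double bond and C2-C4 rises to a double bond. The product is a cyclic dienone whose ring has six carbon atoms. In it C7 is a ketone carbon bonded to C1 and C3, and C3 is a saturated stereocentre bearing the methyl group and one hydrogen.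

A card (the numbers of one class's reactions, counted together) of this reaction's class rests on 33 reactions that we have computed ourselves; each is, as drawn, a six-electron ring closure of a dienylketene to a cyclohexa-2,4-dienone; they all start from a dienylketene with an (E) methyl group on the diene's end carbon and a group on the ketene's outer carbon. Measured from the minimum at the reactant end of the path, every barrier here is an electronic energy at ωB97M-V/def2-TZVP//B3LYP-D3(BJ)/def2-SVP in the gas phase. 8.9 kcal/mol is the card's median barrier, and 4.7 kcal/mol to 10.9 kcal/mol holds eight of ten of its barriers. Tried on its own members, each left out in turn, the median of the others misses the calculated barrier by 1.6 kcal/mol on the mean; 67% of these estimates lie within two kcal/mol. Left out in its turn, this reaction is given 9.0 kcal/mol. Computed, this reaction's barrier comes to 8.2 kcal/mol. The range of eight in ten of the card's barriers has this one inside it. The estimate stands 0.8 kcal/mol too high, which is smaller than the 1.6 kcal/mol that the card errs by on the mean. At the saddle point, the card has C7-C3 between 2.16 Å and 2.32 Å in eight of ten reactions and estimates 2.23 Å; calculated: 2.23 Å.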